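`c1coc(C[C:2](Cc2ccco2)=[O+:9][O-:8])c1`

A: C2 carries two methylene groups, and each methylene group carries a furan ring, bonded through a ring carbon next to the ring oxygen. C2 is double-bonded to O9, which bears a positive formal charge, and O9 is bonded to O8, which bears a negative formal charge.

B: And the other side of the arrow?

A: `c1coc(C[C:2](Cc2ccco2)=[O+:9][O-:8])c1>>c1coc(C[C:2]2(Cc3ccco3)[O:8][O:9]2)c1`

B: Read it for me.

A: C2-O8 forms, and C2-O9 drops to a single bond. The product as drawn has a three-membered ring of C2, O8 and O9, and its formal charges are gone. Both furan rings stand unchanged on both sides.

A: As drawn, from left to right, this step is a closure of a carbonyl oxide to a dioxirane.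

B: How high is the saddle point, and how far does that number differ from level to level?

A: The saddle point and the minima on both sides were optimised at B3LYP-D3(BJ)/def2-SVP, and every other level is a single point on those geometries. The level is B3LYP-D3(BJ)/def2-SVP in the gas phase and the energies are given in electronic energy, unless something else is named; a barrier is counted from the reactant at its lowest located minimum.

B: Take the shifts one at a time. First, the same basis set with the dispersion term left out?

A: Going from B3LYP-D3(BJ)/def2-SVP to B3LYP/def2-SVP//B3LYP-D3(BJ)/def2-SVP, in electronic energy in the gas phase, moves the barrier, counted from the reactant at its lowest located minimum, by 0.1 kcal/mol, which counts as about the same.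

B: Now keep the dispersion term and change the basis set.

A: Going from B3LYP-D3(BJ)/def2-SVP to B3LYP-D3(BJ)/6-31G(d)//B3LYP-D3(BJ)/def2-SVP, in electronic energy in the gas phase, lowers the barrier, counted from the reactant at its lowest located minimum, by 1.2 kcal/mol.

B: A different functional on the original basis set?

A: Going from B3LYP-D3(BJ)/def2-SVP to PBE0-D3(BJ)/def2-SVP//B3LYP-D3(BJ)/def2-SVP, in electronic energy in the gas phase, raises the barrier, counted from the reactant at its lowest located minimum, by 1.5 kcal/mol.

B: Then the two levels that differ in both parts of their names.

A: Going from B3LYP-D3(BJ)/def2-SVP to ωB97M-V/def2-TZVP//B3LYP-D3(BJ)/def2-SVP, in electronic energy in the gas phase, lowers the barrier, counted from the reactant at its lowest located minimum, by 1.8 kcal/mol. For the remaining level, going from B3LYP-D3(BJ)/def2-SVP to ωB97X-D/6-311+G(d,p)//B3LYP-D3(BJ)/def2-SVP, in electronic energy in the gas phase, moves the barrier, counted from the reactant at its lowest located minimum, by 0.6 kcal/mol, which counts as about the same.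

B: What are the barriers themselves, in that order?

A: With the saddle point and the minima on both sides kept as optimised at B3LYP-D3(BJ)/def2-SVP, the barrier in electronic energy above the reactant at its lowest located minimum in the gas phase comes to 22.4 kcal/mol at B3LYP-D3(BJ)/def2-SVP, 22.3 kcal/mol at B3LYP/def2-SVP, 21.2 kcal/mol at B3LYP-D3(BJ)/6-31G(d), 23.9 kcal/mol at PBE0-D3(BJ)/def2-SVP, 20.6 kcal/mol at ωB97M-V/def2-TZVP and 23.0 kcal/mol at ωB97X-D/6-311+G(d,p).

B: Now the reaction energies, in the same order. What does the step release between reactant and product?

A: The calculation starts with a reaction energy of -18.4 kcal/mol in electronic energy between the separate, relaxed molecules of the two sides at B3LYP-D3(BJ)/def2-SVP in the gas phase. Next comes a reaction energy of -21.2 kcal/mol in electronic energy between the separate, relaxed molecules of the two sides at B3LYP/def2-SVP//B3LYP-D3(BJ)/def2-SVP in the gas phase. After that stands a reaction energy of -19.5 kcal/mol in electronic energy between the separate, relaxed molecules of the two sides at B3LYP-D3(BJ)/6-31G(d)//B3LYP-D3(BJ)/def2-SVP in the gas phase.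

B: And the remaining three?

A: The step has a reaction energy of -21.5 kcal/mol in electronic energy between the separate, relaxed molecules of the two sides at PBE0-D3(BJ)/def2-SVP//B3LYP-D3(BJ)/def2-SVP in the gas phase. Then there is a reaction energy of -22.7 kcal/mol in electronic energy between the separate, relaxed molecules of the two sides at ωB97M-V/def2-TZVP//B3LYP-D3(BJ)/def2-SVP in the gas phase. The list closes with a reaction energy of -19.9 kcal/mol in electronic energy between the separate, relaxed molecules of the two sides at ωB97X-D/6-311+G(d,p)//B3LYP-D3(BJ)/def2-SVP in the gas phase.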